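The bonds to make and break in `CC(C)(C)[N+:4]([BH3-:1])=[C:9](C)C>>CC(C)(C)[N:4]([BH2:1])[CH:9](C)C` are H1-C9, which forms, and B1-H1, which breaks. The step drawn here, read from left to right, is a hydride shift from boron to carbon in the Lewis adduct of a borane and an imine. The step starts from the Lewis adduct of the borane and the imine, and the B-N bond stays; the saddle point and the path are computed here for that adduct alone, in the gas phase. The reactant `[BH3-:1][N+:4](=[C:9](C)C)C(C)(C)C` is a neutral adduct with two formal charges: N4 carries the plus charge and B1 the minus. B1 bears three hydrogens, H1 among them, and is bonded to N4. N4 also bears a tert-butyl group and is doubly bonded to C9, the imine carbon, which carries two methyl groups. C9-N4 drops to a single bond. The product `[BH2:1][N:4]([CH:9](C)C)C(C)(C)C` has no formal charges: B1 now bears two hydrogens, and C9, now holding the former H1, is the central carbon of an isopropyl group on N4. Gas phase, electronic energies, barriers from the reactant at its lowest located minimum; the geometries come from B3LYP-D3(BJ)/def2-SVP. +0.2 kcal/mol: by so much this step's barrier moves from B3LYP/def2-SVP, 21.0 kcal/mol, to B3LYP-D3(BJ)/def2-SVP, 21.2 kcal/mol. In its class, 108 steps computed alike, the same change comes to 0.0 kcal/mol in the median and to between -0.5 kcal/mol and +0.6 kcal/mol in eight of ten: this step lies inside that span. The class's median move, 0.0 kcal/mol, is slight, and the allowance is what counts; take the barrier at B3LYP/def2-SVP of a next step computed alike and add the median of its class; the barrier at B3LYP-D3(BJ)/def2-SVP should lie within 0.6 kcal/mol of that: eight of ten or more of the counted steps lay inside. The bare distance between this step's two barriers is 0.2 kcal/mol; adding the median gives 21.0 kcal/mol and leaves 0.2 kcal/mol: within the allowance. This step belongs to the 108 steps counted.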